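We have the step on the board, `N#CC[N:2]=[N+:8]=[N-:4].c1cc([C:7]#[CH:5])co1>>N#CC[n:2]1[n:8][n:4][c:7](-c2ccoc2)[cH:5]1`, and we begin with the groups on the reacting atoms. Take the azide chain end by end. N2 carries a methylene group, and that methylene carries a cyano group. N8 stands in the middle of the chain, bonded to N2 and N4. N4 is the terminal nitrogen and carries nothing further. On the alkyne, C5 carries its hydrogen, and C7 carries a furan ring, attached through a ring carbon.

Compare the right-hand side of the drawing with the left. Two bonds form, N2-C5 and N4-C7. So N2 ends up on the carbon with the hydrogen, and N4 ends up on the carbon with the furan ring. C5-C7 is drawn as a triple bond on the left and as a ring bond on the right. The product holds one new five-membered ring, with the furan ring on one of its carbons and the methylene on one of its nitrogens. The step drawn here, read from left to right, is a 1,3-dipolar cycloaddition of an azide to an alkyne.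

We now walk the path from the reactant end to the product end. For the energies along the way, unless the sentence names something else, read every energy as electronic energy at B3LYP-D3(BJ)/def2-SVP in the gas phase and every barrier as measured from the complex of the two partners. For the bonds, the bond orders are of Wiberg's kind, in the IAO basis.

Our eyes go to N2 and C5, and to N4 and C7. 3% into the stretch of the path in which the bonds change, the electronic energy at B3LYP-D3(BJ)/def2-SVP in the gas phase stands at 13.2 kcal/mol above the complex of the two partners; N2-C5 is 2.45 Å long (bond order 0.08), N4-C7 is 2.55 Å long (0.07).

Where does the transition state lie along this stretch? The transition state comes at 29% of the stretch of the path in which the bonds change. How high does it stand? Here the calculation gives an 18.4 kcal/mol barrier at B3LYP-D3(BJ)/def2-SVP in the gas phase, in electronic energy, above the complex of the two partners. Beside that figure stands a 22.5 kcal/mol barrier at ωB97M-V/def2-TZVP//B3LYP-D3(BJ)/def2-SVP in the gas phase, in electronic energy, above the complex of the two partners.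

How far have the two forming bonds come at that point? The two forming bonds have made 21% of their change in bond order at the transition state, on average: by that measure (under 40% early, over 60% late) it is early; where it lies on the way, in per cent of the stretch, is another measure. Which of N2-C5 and N4-C7 has come further there? At the transition state, N2-C5 and N4-C7 are about equally far along.

Do N2-C5 and N4-C7 change together along the path, or one after the other? Along the path N2-C5 and N4-C7 change together. Along the path the bonds change in one stage. Bond by bond, N2-C5 has made half of its change by 54% of the stretch of the path in which the bonds change, and N4-C7 has made half of its change by 55% of that stretch.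

Back to the same four atoms, N2, C5, N4 and C7. 49% into the stretch of the path in which the bonds change, the electronic energy at B3LYP-D3(BJ)/def2-SVP in the gas phase stands at 12.0 kcal/mol above the complex of the two partners; N2-C5 is 1.98 Å long (bond order 0.55), N4-C7 is 1.99 Å long (0.56). At 49% of that stretch the path is not yet at its end: the energy there lies 81.0 kcal/mol above the minimum at the product end of the path. The step as a whole has a -69.0 kcal/mol reaction energy at B3LYP-D3(BJ)/def2-SVP in the gas phase, in electronic energy, between the minima at the two ends of the path.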